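`[Pd:3]<-1([c:2]2c(c(c(c3c2C(=O)N(Cc2ccc(F)cc2)C3=O)Cl)Cl)Cl)([Br:4])(<-[P:5](C(C)(C)C)(C)C(C)(C)C)<-[CH2:1]=[CH2:6]1>>[Pd:3]<-12(<-[P:5](C(C)(C)C)(C)C(C)(C)C)([Br:4])<-[c]34[c:2]1(c(c(c(Cl)c3C(=O)N(C4=O)Cc1ccc(cc1)F)Cl)Cl)[CH2:1][CH2:6]2`

From the fluorine end, the drawing runs through a fluorophenyl ring and a methylene group to the nitrogen of a cyclic imide, flanked by carbonyl groups. The imide is fused to a benzene ring that carries chlorine atoms and, at C2, the metal Pd3. In the starting complex Pd3 holds di-tert-butylmethylphosphine and bromide. On P5 stand a methyl group and tert-butyl groups, and ethene, with carbons C1 and C6, is held side-on by Pd3. The neural network potential OrbMol v2 supplied both geometries and energies. As drawn, C2-C1 forms, Pd3-C1 breaks and Pd3-C2 loosens. What happens here is the shift of an aryl carbon from palladium to a bound alkene. In the end structure the former ethene carbons form a saturated chain from the ring carbon C2 through C1 and C6 to Pd3, with P5 and Br4 still on the metal.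

The drawing leaves several matters open. Which groups stand opposite each other on the metal? At the start C2 stands across Pd3 from Br4, at the end C6 from P5, and no rearranged form was calculated. Where does the ethene lie at the start? At the start the alkene already lies in the plane of the other ligands, and the cost of turning it from an upright form is not counted. How is the ring held once it has moved? At the end the ring that moved is held side-on by Pd3, through C2 and a neighbouring carbon, drawn as two arrows.

How far has the new carbon-carbon bond advanced at the top of the step? At the saddle point C2-C1 stands at 1.91 Å; it is 2.67 Å before the step and 1.52 Å after the step. What happens meanwhile to the bonds from the metal to the aryl and ethene carbons? Before the step Pd3-C2 is 2.02 Å, at the saddle point 2.14 Å. At the saddle point Pd3-C1 measures 2.40 Å; it is 2.41 Å before the step and 2.75 Å after the step. C6-C1 passes from 1.35 Å before the step to 1.43 Å in the transition state and to 1.52 Å after the step. Pd3-C6 runs from 2.07 Å at the saddle point to 2.04 Å after the step. And the ligands that take no direct part? Pd3-P5 runs from 2.34 Å before the step to 2.40 Å in the transition structure and to 2.49 Å after the step. Pd3-Br4 stands at 2.47 Å in the transition state, against 2.51 Å before the step and 2.45 Å after the step. The angle P5-Pd3-Br4 runs from 91° before the step to 95° at the transition state and to 96° after the step.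

OrbMol v2 was fitted to ωB97M-V/def2-TZVPD, and a small network taught at this level on like steps corrected the electronic energies. What does the climb to the saddle point cost? The measure is gas-phase electronic energy, from the starting minimum. This step carries a 16.6 kcal/mol barrier. One starting conformer lies behind the barrier. How do the two ends of the step compare? The end minus the start comes to 0.5 kcal/mol, and the two count as level. The earlier and later steps of the cycle were not computed.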